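What could the forecaster see? The drawn structures of the step and the list of bonds that change. What could it not see? Any energy, any distance, any bond order. Whatever it said about the transition state had to come from the drawing alone, and the drawing to start from is `CC(C)(C)[C@H]1[C@H]([N+](=O)[O-])[C@@H:6]2[CH:1]=[CH:8][C@H:2]1[N:9]=[N:7]2>>CC(C)(C)[C@H]1[C@H]([N+](=O)[O-])[CH:6]=[CH:1][CH:8]=[CH:2]1.[N:9]#[N:7]`.

As drawn, from left to right, this step is a retro-Diels-Alder loss of dinitrogen from the bicyclic adduct of an azine and an alkene.

The reactant holds a six-membered carbon ring spanned by a bridge of two nitrogen atoms. Read along that ring: C6 is joined to C1, C1 is double-bonded to C8, and C8 is joined to C2. The nitrogen bridge runs from C2 through N9 and N7 to C6, with a double bond between the two nitrogens. The two remaining ring carbons are bonded to each other: the one joined to C2 bears the tert-butyl group, and the one joined to C6 bears the nitro group. The bonds that must break are C2-N9 and N7-C6, and N9 and N7 leave as dinitrogen. In the product ring, C1-C8 drops to a single bond, while C6-C1 and C2-C8 each rise to a double bond, giving a conjugated diene; in the departing dinitrogen, N9-N7 rises to a triple bond.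

Three things have to be known: how high the climb is, how long the two breaking bonds are at the transition state, and where on the path that state lies.

The forecaster reasoned that a step forming dinitrogen and a conjugated diene should be strongly exothermic, so the transition state should come early. It reasoned that the two carbon-nitrogen bonds should then be only moderately stretched there. The forecaster thought that the nitro group beside C6 should make N7-C6 a little longer than C2-N9 at that point. The forecaster judged that neither substituent should have much electronic influence on the barrier. The forecaster argued that bridged azo compounds of this type should lose dinitrogen under mild conditions, and that the barrier should be pitched to match.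

Start with the energy, and with the terms on which it is counted: what follows is electronic energy at ωB97M-V/def2-TZVP on geometries from B3LYP-D3(BJ)/def2-SVP in the gas phase wherever nothing else is named, with each barrier counted from the minimum at the reactant end of the path. What separates the two ends of the path? The calculation places between them a -39.6 kcal/mol reaction energy in electronic energy between the minima at the two ends of the path at ωB97M-V/def2-TZVP//B3LYP-D3(BJ)/def2-SVP in the gas phase.

Does the surrounding medium move the climb, and by how much? Going from the gas phase to the SMD (solvation model based on density) continuum model of toluene at B3LYP-D3(BJ)/def2-SVP, in electronic energy, moves the barrier, counted from the reactant at its lowest located minimum, by 0.9 kcal/mol, which counts as about the same. Going from the gas phase to the SMD (solvation model based on density) continuum model of acetonitrile at B3LYP-D3(BJ)/def2-SVP, in electronic energy, raises the barrier, counted from the reactant at its lowest located minimum, by 2.0 kcal/mol.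

And how high is the climb when the method changes? With the saddle point and the minima on both sides kept as optimised at B3LYP-D3(BJ)/def2-SVP, the barrier in electronic energy above the minimum at the reactant end of the path in the gas phase comes to 6.7 kcal/mol at B3LYP-D3(BJ)/def2-SVP, 8.9 kcal/mol at M06-2X/6-311+G(d,p), 10.4 kcal/mol at PBE0-D3(BJ)/def2-SVP, 10.5 kcal/mol at ωB97X-D/6-311+G(d,p) and 10.1 kcal/mol at ωB97M-V/def2-TZVP. The blind forecast of 23.0 kcal/mol for the barrier in electronic energy above the minimum at the reactant end of the path at ωB97M-V/def2-TZVP//B3LYP-D3(BJ)/def2-SVP in the gas phase came out 12.9 kcal/mol too high.

What does the saddle point look like? The transition state carries a single imaginary frequency of 498i cm-1. Then comes the length of each breaking bond. For C2-N9 the optimised structures have a C2-N9 distance of 1.52 Å at the reactant end of the path and a C2-N9 distance of 1.79 Å at the transition state. The forecast of 2.15 Å for C2-N9 came out 0.36 Å too long. The other bond gets the same question. On the nitro side the geometry gives an N7-C6 distance of 1.52 Å at the reactant end of the path and an N7-C6 distance of 1.86 Å at the transition state. The forecast of 2.22 Å for N7-C6 came out 0.36 Å too long.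

The remaining question is where the transition state lies on the path, and for that a measure of bonding is needed. The charges are IAO charges and the bond orders are of Wiberg's kind, in the IAO basis, at B3LYP-D3(BJ)/def2-SVP. What has happened in the carbon frame by then? In that frame the transition state has a C2-C8 bond order of 1.22 at the transition state, a C6-C1 bond order of 1.25 and a C1-C8 bond order of 1.61. Between the two nitrogens stands an N9-N7 bond order of 2.32.

What of the breaking pair? The bond order of C2-N9 at the transition state, 0.61, and that of N7-C6, 0.57, are about the same. How is the motion of the imaginary mode divided? Of the stretching of the two breaking bonds in the imaginary mode, C2-N9 makes up 50%. And what distance has each bond covered? C2-N9 has covered 34% of the way to its product bond order at the transition state, and N7-C6 has covered 39% of the way to its product bond order. On average the two breaking bonds stand at 36% of their change in bond order. N7-C6 and C2-N9 are about equally far along at the transition state, and along the path the bonds change in one stage. The blind forecast that the transition state would be early holds: this is an early transition state.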